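The bonds that have to be made and broken are read, label by label, from the reaction as drawn: `CC(=O)c1ccc([C@H:3]2[CH:6]=[CH:5][CH2:8][O:9][S@@:2]2=O)cc1>>CC(=O)c1ccc(/[CH:3]=[CH:6]/[CH:5]=[CH2:8])cc1.O=[S:2]=[O:9]`. The step drawn here, read from left to right, is a retro-hetero-Diels-Alder loss of sulfur dioxide from a sultine to a diene.

Two bonds break: C3-S2 and C8-O9. No pair of atoms that is unbonded in the sultine becomes bonded, and the other four changes are changes of order along bonds already present. The sultine is a ring of six atoms, C3, C6, C5, C8, O9 and S2, with one carbon-carbon double bond, C6-C5. C3 is a ring carbon with one hydrogen and an aryl group, a benzene ring that carries an acetyl group para to C3. It is bonded to S2 on one side and to C6 on the other, and it is a stereocentre as drawn. C6 and C5 each bear one hydrogen. C8 is a methylene carbon, bonded to C5 and O9. O9 bridges C8 and S2. S2 is the second stereocentre as drawn; it holds C3, O9 and an oxygen outside the ring, doubly bonded to it. The four carbons C3, C6, C5 and C8 stay linked as one chain, and S2 and O9 stay bonded to each other, so the ring opens at two places and the step gives two molecules. C3-C6 rises to a double bond, C5-C8 rises to a double bond, and C6-C5 drops to a single bond. O9-S2 rises to a double bond. The organic product, `[CH2:8]=[CH:5]/[CH:6]=[CH:3]/c1ccc(C(C)=O)cc1`, is an open-chain diene: C3 now bears the aryl group and one hydrogen, C8 is a terminal methylene, and the C3-C6 double bond is drawn trans. The other product, `O=[S:2]=[O:9]`, is sulfur dioxide, in which S2 holds O9 and the oxygen from outside the ring.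

Geometries from B3LYP-D3(BJ)/def2-SVP; on them electronic energies in the gas phase, barriers from the reactant at its lowest located minimum. This step's barrier reads 17.3 kcal/mol at B3LYP-D3(BJ)/def2-SVP and 13.9 kcal/mol at B3LYP-D3(BJ)/def2-TZVP, a move by -3.4 kcal/mol. The class's own record, 82 steps computed alike: a median move of -4.6 kcal/mol, eight of ten from -5.3 kcal/mol to -3.2 kcal/mol: this step lies inside that span. A next step of this class computed alike: its barrier at B3LYP-D3(BJ)/def2-SVP plus the class's median, give or take 1.4 kcal/mol, is what to expect at B3LYP-D3(BJ)/def2-TZVP: it held in eight of ten or more of these steps. For this step the sum is 12.7 kcal/mol and the barrier at B3LYP-D3(BJ)/def2-TZVP 13.9 kcal/mol: 1.2 kcal/mol apart, within the allowance; taken as it is, the barrier at B3LYP-D3(BJ)/def2-SVP misses that at B3LYP-D3(BJ)/def2-TZVP by 3.4 kcal/mol; this step is one of the 82 steps counted. On the same geometries the more reliable ωB97M-V/def2-TZVP gives this step a barrier of 25.4 kcal/mol.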